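What exactly changes between the two sides of this step, atom by atom?

Start with the groups at the reacting atoms, which the drawing shows: `CC(C)C[CH2:7][C:8](=O)[CH:1]=[N+:6]=[N-:4]>>CC(C)C[CH2:7][CH:1]=[C:8]=O.[N:6]#[N:4]`. As drawn, from left to right, this step is a Wolff rearrangement. On the left stands one molecule, an open-chain diazo ketone. Its carbonyl carbon C8 carries the oxygen and has two carbon neighbours. One neighbour is C7, a methylene carbon that bears an isobutyl group. The other is C1, which carries one hydrogen and the diazo group: C1 is double-bonded to N6, and N6 is double-bonded to the terminal N4. N6 has a formal positive charge and N4 a formal negative one. On the right stand two neutral molecules. One is a ketene, `CC(C)C[CH2:7][CH:1]=[C:8]=O`. The other is dinitrogen, `[N:6]#[N:4]`, with N6 and N4 joined by a triple bond. The new bond is C7-C1. The bonds that are gone are C7-C8 and C1-N6. C7 passes from C8 to C1 and takes its isobutyl group with it. C8-C1, drawn single on the left, rises to a double bond, and C8 now has two double bonds, one to C1 and one to oxygen.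

Reaction energies are differences between the separate, relaxed molecules of the two sides; all energies are electronic energies in the gas phase; one set of geometries, optimised at B3LYP-D3(BJ)/def2-SVP, serves both levels. The reaction energy of this step is -24.0 kcal/mol at B3LYP/def2-SVP, -21.4 kcal/mol at B3LYP-D3(BJ)/def2-SVP: the reaction energy shifts by +2.6 kcal/mol. In this class, with 110 steps counted, the shift has a median of +3.0 kcal/mol, eight of ten from +2.1 kcal/mol to +3.8 kcal/mol; among those counted, this step lies inside that span. With a further step of this class in hand, the class's rule gives its reaction energy at B3LYP-D3(BJ)/def2-SVP as the one at B3LYP/def2-SVP plus 3.0 kcal/mol, usually to within 0.9 kcal/mol, as far as that span reaches from the median; that margin is on the change of level alone. Applied to this step, the rule turns -24.0 kcal/mol into -21.0 kcal/mol (plus 3.0 kcal/mol); at B3LYP-D3(BJ)/def2-SVP the calculation gives -21.4 kcal/mol, a gap of 0.4 kcal/mol, inside the margin.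

How often such an estimate holds was counted on some computed cases of the class; for further cases it may hold less often.

This step's reaction energy is better taken from ωB97M-V/def2-TZVP, which on the same geometries gives -32.4 kcal/mol.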